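On seeing `C1COC(/[CH:5]=[CH:1]/[CH2:3][O:4][CH:9]=[CH2:7])O1` the forecaster thought of a sigmatropic shift of the allyl vinyl ether unit. The drawn structures leave no other reading of the bonds. C7-C5 forms, O4-C3 breaks, and the product is `C1COC([C@@H:5]([CH2:7][CH:9]=[O:4])[CH:1]=[CH2:3])O1`, an aldehyde in which O4 has become the carbonyl oxygen. C5 carries the five-membered acetal ring on both sides of the arrow, and that ring takes no part in the change.

What shape would the reacting atoms take? C5, C1, C3, O4, C9 and C7 are linked in a row, so a ring closes once C7 meets C5. The forecaster pictured these atoms as a cyclic array in a chair. It reasoned that the trans alkene would let the acetal group take a pseudo-equatorial place in that chair. The forecaster expected the group to cost little there. It thought that the acetal does not conjugate with the reacting atoms, so it expected only a small change of the barrier against the unsubstituted parent, perhaps a slight increase from the branching at C5.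

How far along would the transition state lie? The forecaster argued that trading a carbon-carbon double bond and an ether bond for a carbonyl group and a carbon-carbon single bond should release energy. It reasoned that neither partial bond would be close to either of its endpoints. The forecaster concluded that the array should develop fairly evenly, and its guess was a central transition state. For the lengths, it expected the carbon-oxygen bond to be clearly stretched while the new carbon-carbon contact would still be long. For the barrier, the forecaster assumed the value usual for such ether rearrangements.

Now to the optimised saddle point. Its reacting atoms form a ring of six in a chair, and it has a single imaginary frequency of 457i cm-1. Along the path, the path has a single stage.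

The new bond comes up next. C7 and C5 are joined in the product, with a C7-C5 distance of 1.54 Å at the product end of the path. The saddle point shows a C7-C5 distance of 2.34 Å at the transition state. On this contact, the forecast of 2.30 Å for C7-C5 is 0.04 Å shorter than the calculated value and counts as a hit.

Then the bond to oxygen. The reactant has an O4-C3 distance of 1.43 Å at the reactant end of the path, and the stretched bond stands at an O4-C3 distance of 1.91 Å at the transition state. The forecast of 1.92 Å for O4-C3 is 0.01 Å longer than the calculated value and counts as a hit.

How far has each bond come by a measure other than length? Throughout, charges are IAO charges and bond orders are Wiberg bond orders in the IAO basis, at B3LYP-D3(BJ)/def2-SVP. The calculation finds a bond order of 0.30 for C7-C5 at the transition state and a bond order of 0.45 for O4-C3. The four bonds that only change their order can be read at the same point: there is a bond order of 1.38 for C9-O4 and a bond order of 1.38 for C3-C1, beside a bond order of 1.53 for C7-C9 and a bond order of 1.51 for C1-C5. Counted as progress, C7-C5 has made 31% of its change in bond order, and O4-C3 has made 52% of its change in bond order. In the same terms, on average the two forming and breaking bonds stand at 42% of their change in bond order. Regarding where the saddle point lies between the two ends, the blind forecast that the transition state would be central holds: this is a central transition state.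

Do the charges move along the way? The oxygen goes from O4 with a charge of -0.33 e at the reactant end of the path to O4 with a charge of -0.41 e at the transition state. Its former partner is C3 with a charge of -0.04 e at the reactant end of the path and C3 with a charge of -0.12 e at the transition state.

What remains is the energy. For everything that comes now, energies are given in electronic energy at ωB97M-V/def2-TZVP//B3LYP-D3(BJ)/def2-SVP in the gas phase, unless something else is named, and a barrier is counted from the reactant at its lowest located minimum. Between the two sides the calculation yields a reaction energy of -19.9 kcal/mol in electronic energy between the separate, relaxed molecules of the two sides at ωB97M-V/def2-TZVP//B3LYP-D3(BJ)/def2-SVP in the gas phase. A continuum around the molecule was tried as well: going from the gas phase to the SMD (solvation model based on density) continuum model of toluene at B3LYP-D3(BJ)/def2-SVP, in electronic energy, moves the barrier, counted from the reactant at its lowest located minimum, by 0.6 kcal/mol, which counts as about the same.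

How high is the climb to the chair? At the level of the geometry itself there is a barrier in electronic energy above the reactant at its lowest located minimum at B3LYP-D3(BJ)/def2-SVP in the gas phase that comes to 27.6 kcal/mol. The reference level returns a barrier in electronic energy above the reactant at its lowest located minimum at ωB97M-V/def2-TZVP//B3LYP-D3(BJ)/def2-SVP in the gas phase that comes to 32.9 kcal/mol. Set against that number, the blind forecast of 28.5 kcal/mol for the barrier in electronic energy above the reactant at its lowest located minimum at ωB97M-V/def2-TZVP//B3LYP-D3(BJ)/def2-SVP in the gas phase lies 4.4 kcal/mol under the calculated value.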